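Bonds to account for, labels as in `Fc1cccc([N:7]=[N+:8]=[N-:3])c1.NC(=O)[CH:4]=[CH2:6]>>NC(=O)[C@@H:4]1[N:7](c2cccc(F)c2)[N:8]=[N:3][CH2:6]1`: N7-C4 forms and N3-C6 forms. Those are the two new bonds. C4-C6 drops to a single bond from the drawn double bond of the alkene. N7-N8 drops to a single bond as well. N3-N8 is drawn as a double bond on both sides of the arrow.

As drawn, from left to right, this step is a 1,3-dipolar cycloaddition of an azide to an alkene.

Now to sort out who is who. The azide `[N-:3]=[N+:8]=[N:7]c1cccc(F)c1` is a chain of three nitrogens. N7 is joined to a benzene ring, N8 is the central atom with the formal plus charge, and N3 is the terminal atom with the formal minus charge. The benzene ring carries a fluorine meta to the azide, so the group on N7 is a meta-fluorophenyl group. N8 and N3 carry no substituent.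

The alkene `[CH2:6]=[CH:4]C(N)=O` is acrylamide. C4 is the inner alkene carbon: it bears one hydrogen and the primary amide group, attached through the carbonyl carbon. C6 is the methylene end, with two hydrogens and no other group.

The pairing as drawn: N7, with its aryl group, bonds to C4, with its amide group. The unsubstituted terminal atom N3 bonds to the methylene carbon C6.

The product is `NC(=O)[C@H:4]1[CH2:6][N:3]=[N:8][N:7]1c1cccc(F)c1`. Its new ring has five members, which run N7, N8, N3, C6, C4 and back to N7. N7 now has three neighbours: the aryl carbon, N8 and C4. N8 and N3 are joined by the drawn double bond, and the formal charges of the azide are gone from the drawing. C4 is now a stereocentre, holding the amide group and one hydrogen. C6 is a ring methylene between C4 and N3.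

At the saddle point the reacting atoms form a ring of five atoms, and the amide carbonyl group lies s-trans to the reacting C4-C6 double bond.

Energies are electronic, at B3LYP-D3(BJ)/def2-SVP in the gas phase, counted from the complex of the two partners; how far a bond has come means the share made of its change in Wiberg bond order between the path's two ends. The barrier comes to 16.1 kcal/mol, the reaction energy to -24.0 kcal/mol. The saddle point in numbers: N7-C4 2.16 Å (bond order 0.31) and N3-C6 2.08 Å (bond order 0.40). There the two forming bonds have come 36% of their way on the mean; in its class, 434 steps computed alike, the median is 35% and eight of ten lie between 26% and 39%: this step lies inside that span. These steps split at their median reaction energy, -21.0 kcal/mol: the more downhill half has its saddle points at a median of 34%, the other half at 37%: in this class the bonds have come less far at the saddle points of the more downhill steps; this step is of the more downhill half. Three classes computed alike, in the order of their median reaction energies, each with that median and with the median of how far the bonds have come at its saddle points: an allylboration of an aldehyde, 67 steps: -36.4 kcal/mol, 38%; this step's class, 434 steps: -21.0 kcal/mol, 35%; a [1,5]-sigmatropic hydrogen shift, 508 steps: -3.4 kcal/mol, 49%. Within 9 points of the median of this step's class: there lie eight of ten or more of its steps, and so much a next step of the class has to allow for; less far the more downhill that next step is.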